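`CO[C:9]1=[C:5](OC)[C@@H:1](C(C)C)[C:8]1=O`

Let us begin with what is on the board. We have a four-membered ring that carries one carbonyl group, two methoxy groups and an isopropyl group. The carbonyl carbon is C8, and it is bonded to C9 and C1. C9 bears a methoxy group and is double-bonded to C5, which bears the second methoxy group. C1 links C5 back to C8, and it holds one hydrogen and the isopropyl group.

Now let us ask which bonds change. C8-C1 breaks. C8-C9 rises to a double bond, and C8 ends up in a ketene unit with its oxygen. C5-C1 rises to a double bond, and C9-C5 drops to a single bond. We write the path to the E-alkene as `CO[C:9]1=[C:5](OC)[C@@H:1](C(C)C)[C:8]1=O>>CO[C:9](/[C:5](OC)=[CH:1]\C(C)C)=[C:8]=O` and the path to the Z-alkene as `CO[C:9]1=[C:5](OC)[C@H:1](C(C)C)[C:8]1=O>>CO[C:9](/[C:5](OC)=[CH:1]/C(C)C)=[C:8]=O`. The list of changing bonds is the same on both, so the fork lies in the geometry of the new alkene, and we can call the two paths by those names. The reactants drawn for the two paths are mirror images, but either enantiomer can take either path.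

What would someone make of this with only the structures to go on? The forecaster pictured the choice as the sense of rotation at C1. It reasoned that an outward swing of the isopropyl group would give the Z-alkene, and that inward rotation would give the E-alkene. The forecaster argued that an inward isopropyl group would press against C9, its methoxy group and the developing ketene, while outward rotation would put the small hydrogen there. The forecaster assumed that the methoxy groups would play no part in telling the paths apart. The forecaster expected that the Z-alkene path would have the lower barrier, and it guessed a size for the gap.

What follows is electronic energy at ωB97M-V/def2-TZVP on geometries from B3LYP-D3(BJ)/def2-SVP in the gas phase wherever nothing else is named, with each barrier counted from the reactant at its lowest located minimum. On the ordering of the two paths, the blind forecast that the Z-alkene path would have the lower barrier holds: the barrier in electronic energy above the reactant at its lowest located minimum at ωB97M-V/def2-TZVP//B3LYP-D3(BJ)/def2-SVP in the gas phase on the Z-alkene path, 31.1 kcal/mol, is lower than that on the E-alkene path, 34.1 kcal/mol. The blind forecast of 5.0 kcal/mol for the gap by which the Z-alkene path would lie below the other, both barriers taken in electronic energy above the reactant at its lowest located minimum at ωB97M-V/def2-TZVP//B3LYP-D3(BJ)/def2-SVP in the gas phase, came out 2.0 kcal/mol too large, which counts as a hit.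

Let us now walk each path to its transition state. We need a yardstick for how far a bond has changed: by bond order is meant the Wiberg bond order in the IAO basis, at B3LYP-D3(BJ)/def2-SVP. We take the E-alkene path and look at the one bond that breaks: the calculation has C8-C1 measuring 2.28 Å at the E-alkene transition state, and C8-C1 has covered 68% of the way to its product bond order. Then we go over to the Z-alkene path, where the optimised structure has C8-C1 measuring 2.24 Å at the Z-alkene transition state, and C8-C1 has covered 66% of the way to its product bond order.

Now we set the two barriers against each other. The Z-alkene path is favoured over the E-alkene path, of the paths computed: the barrier in electronic energy above the reactant at its lowest located minimum at ωB97M-V/def2-TZVP//B3LYP-D3(BJ)/def2-SVP in the gas phase of the Z-alkene path lies 3.0 kcal/mol below that of the E-alkene path.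

What sets the two transition states apart? We can start with their position along the path. The transition state is late in both paths. What about the breaking bond itself? In the computed structures, C8-C1 at the Z-alkene transition state, 2.24 Å, is shorter than that bond at the E-alkene transition state, 2.28 Å. And how far has that bond come? The share of its change in bond order that C8-C1 has made at the E-alkene transition state, 68%, and that at the Z-alkene transition state, 66%, are about the same. Next we turn to the two products, each taken against its reactant. The reaction energy in electronic energy between the separate, relaxed molecules of the two sides at ωB97M-V/def2-TZVP//B3LYP-D3(BJ)/def2-SVP in the gas phase on the E-alkene path, 17.8 kcal/mol, and that on the Z-alkene path, 17.7 kcal/mol, are about the same. One last pair of numbers goes on the board. The barrier in electronic energy above the reactant at its lowest located minimum at B3LYP-D3(BJ)/def2-SVP in the gas phase on the Z-alkene path, 27.6 kcal/mol, is lower than that on the E-alkene path, 31.0 kcal/mol.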